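The reaction as drawn is `C[C:7]#[N+:2][S-:3].C[C:8](C)=[CH:1]CC#N>>C[C:7]1=[N:2][S:3][C:8](C)(C)[C@@H:1]1CC#N`.

Looking at these structures, the forecaster mistook the carbon terminus C7 for the more nucleophilic site toward the alkene, though in a nitrile sulfide that site is the sulfur. It reasoned that a carbon-carbon bond would be short, and it expected C7-C1 to be the tighter of the two contacts at the saddle point. The forecaster judged sulfur to be large, soft and polarizable. It expected S3-C8 to stand wider for that reason, and it expected the two methyl groups on C8 to keep S3 further off as well. On the height of the climb, the forecaster thought the alkene essentially unactivated. It reasoned that the chain on C1 would withdraw electrons only mildly through its saturated spacer, and it expected the electronic part of the barrier to stay modest for that reason. The forecaster reasoned that joining two molecules into one would add a free-energy cost through lost translation and rotation. The trisubstituted alkene should push the figure up slightly. From these considerations the forecaster inferred one figure for the barrier in free energy. The forecaster pictured a central saddle point, where both bonds would stand partly formed and both pi systems partly rehybridised.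

The step drawn here, read from left to right, is a 1,3-dipolar cycloaddition of a nitrile sulfide to an alkene. Partner A is `C[C:7]#[N+:2][S-:3]`, which bears N2, S3 and C7, and partner B is `C[C:8](C)=[CH:1]CC#N`, which bears C1 and C8. In the drawing, C7 bears a methyl group and is joined to N2, and N2 is joined to S3. The alkene carbon C8 bears two methyl groups, and C1 bears one hydrogen and a chain that ends in a cyano group. As drawn, C7-C1 and S3-C8 form, C7-N2 drops to a double bond and C1-C8 drops to a single bond. The product is a five-membered ring with nitrogen and sulfur side by side.

The path runs in one stage, and the saddle point on this path has a single imaginary frequency of 406i cm-1. At that structure the calculation places C7-C1 measuring 2.23 Å at the transition state. The forecast of 2.20 Å for C7-C1 came out 0.03 Å too short, which counts as a hit. The sulfur-carbon contact stands with S3-C8 measuring 2.73 Å. The forecast of 2.50 Å for S3-C8 came out 0.23 Å too short. The ring of the product closes with C7-C1 measuring 1.53 Å at the product end of the path and S3-C8 measuring 1.88 Å. For the vibration at the saddle point, of the stretching of the two forming bonds in the imaginary mode, C7-C1 makes up 77%.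

The charges are IAO charges and the bond orders are of Wiberg's kind, in the IAO basis, at B3LYP-D3(BJ)/def2-SVP. The two forming bonds show a bond order of 0.30 for C7-C1 at the transition state and a bond order of 0.25 for S3-C8. The two multiple bonds of the drawing stand with a bond order of 2.18 for C7-N2 and a bond order of 1.55 for C1-C8. Expressed as progress, C7-C1 stands at 31% of its change in bond order, and S3-C8 stands at 28% of its change in bond order. The two forming bonds have made 29% of their change in bond order on average. The blind forecast that the transition state would be central does not hold: the saddle point is early.

The reacting ends also carry charges. The sulfur end starts from S3 with a charge of -0.16 e at the reactant end of the path and comes to S3 with a charge of -0.02 e at the transition state. The carbon end of partner A starts from C7 with a charge of 0.14 e at the reactant end of the path and comes to C7 with a charge of 0.12 e at the transition state. On the alkene, the methine end starts from C1 with a charge of -0.17 e at the reactant end of the path and comes to C1 with a charge of -0.18 e at the transition state.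

For the energies, the level is ωB97M-V/def2-TZVP//B3LYP-D3(BJ)/def2-SVP in the gas phase and the energies are given in free energy (harmonic, 1 atm), unless something else is named; a barrier is counted from the separated molecules. Bending the two molecules into shape has its price: the electronic distortion energy of partner A at B3LYP-D3(BJ)/def2-SVP in the gas phase, 17.0 kcal/mol, is larger than that of partner B, 10.1 kcal/mol. Set against that cost stands an electronic interaction energy of -21.5 kcal/mol between the two distorted partners at the transition state at B3LYP-D3(BJ)/def2-SVP in the gas phase. On the frontier orbitals, the gap from the HOMO of partner B to the LUMO of partner A at B3LYP-D3(BJ)/def2-SVP, 6.9 eV, is larger than the gap from the HOMO of partner A to the LUMO of partner B at B3LYP-D3(BJ)/def2-SVP, 5.6 eV. In electronic terms the calculation has a barrier in electronic energy above the separated molecules at B3LYP-D3(BJ)/def2-SVP in the gas phase that comes to 5.7 kcal/mol. For the overall step, the computed result is a reaction energy in free energy (harmonic, 1 atm) between the separate, relaxed molecules of the two sides at ωB97M-V/def2-TZVP//B3LYP-D3(BJ)/def2-SVP in the gas phase that comes to -30.4 kcal/mol. Level by level, on the geometries optimised at B3LYP-D3(BJ)/def2-SVP, the saddle point's and those of the minima on both sides, the barrier in free energy (harmonic, 1 atm) above the separated molecules in the gas phase comes to 18.9 kcal/mol at B3LYP-D3(BJ)/def2-SVP, 19.8 kcal/mol at B3LYP-D3(BJ)/6-31G(d), 23.6 kcal/mol at M06-2X/6-31G(d), 23.3 kcal/mol at ωB97X-D/def2-SVP and 24.1 kcal/mol at ωB97M-V/def2-TZVP. The blind forecast of 27.0 kcal/mol for the barrier in free energy (harmonic, 1 atm) above the separated molecules at ωB97M-V/def2-TZVP//B3LYP-D3(BJ)/def2-SVP in the gas phase came out 2.9 kcal/mol too high.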